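`C[CH2:7][OH:1].C1COC(C[CH:5]=[O:4])O1>>C[CH:7]=[O:1].C1COC(C[CH2:5][OH:4])O1`

`C[CH2:7][OH:1].Clc1ccc(C[CH:5]=[O:4])cc1>>C[CH:7]=[O:1].Clc1ccc(C[CH2:5][OH:4])cc1`

Each of the two reactions drawn here, read from left to right, is an uncatalysed transfer of two hydrogens from an alcohol to a carbonyl group.

Same in the 1,3-dioxolan-2-yl member and the 4-chlorophenyl member: the alcohol is ethanol, and its partner is an aldehyde with a methylene carbon attached to the carbonyl carbon. In ethanol, C7 carries H7 and O1 carries H1; in the aldehyde, C5 is double-bonded to O4. H7-C7 breaks and H7-C5 forms, so this hydrogen passes from carbon to carbon. O1-H1 breaks and H1-O4 forms, so this one passes from oxygen to oxygen. C7-O1 rises to a double bond and C5-O4 drops to a single bond. Products: ethanol becomes acetaldehyde, and the aldehyde becomes a primary alcohol, with the former H7 on C5 and the former H1 on O4.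

The one change is the group on that methylene carbon. In the 1,3-dioxolan-2-yl member it is a saturated five-membered ring of three carbons and two oxygens, attached through the carbon between the two oxygens. In the 4-chlorophenyl member it is a benzene ring with chlorine opposite the point of attachment. In both members the group stands one carbon away from C5, on no atom that forms or breaks a bond.

The energies in both media rest on the geometries optimised in the gas phase; the numbers compared are electronic energies at B3LYP-D3(BJ)/def2-SVP; the zero of both barriers is the separated molecules; two barriers that lie 1.0 kcal/mol or less apart count as too close to call.

For the 1,3-dioxolan-2-yl member the barrier in the gas phase is 17.1 kcal/mol, for the 4-chlorophenyl member it is 18.2 kcal/mol: the 1,3-dioxolan-2-yl member has the lower barrier, by 1.1 kcal/mol.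

The barriers in a conductor-like polarizable continuum model of acetonitrile are 19.9 kcal/mol for the 1,3-dioxolan-2-yl member and 20.1 kcal/mol for the 4-chlorophenyl member; the gap, 0.2 kcal/mol, is too close to call.

The change from the gas phase to the conductor-like model of acetonitrile moves the 1,3-dioxolan-2-yl member's barrier by +2.8 kcal/mol and the 4-chlorophenyl member's by +1.9 kcal/mol; taken as the 4-chlorophenyl member's barrier less the 1,3-dioxolan-2-yl member's, the gap is +1.1 kcal/mol in the gas phase and +0.2 kcal/mol in the conductor-like model of acetonitrile, a move of 0.9 kcal/mol.

Taking the counted pairs of the class together, 250 pairs of 226 reactions, a gap moves by 0.4 kcal/mol in the median where a barrier moves by 2.4 kcal/mol (sizes alone), and by 0.9 kcal/mol or less in eight pairs of ten; where the gap is called in the gas phase, in 136 pairs, the order holds in the conductor-like model of acetonitrile in 111, turns in none and is too close to call in 25; this pair is among those counted.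

With a further pair of the class in view, what the gap is in the gas phase serves as the estimate in the conductor-like model of acetonitrile, and eight of ten stay within 0.9 kcal/mol of that; a single barrier is another matter: its median move, 2.4 kcal/mol, is at least twice the gap's, 0.4 kcal/mol; what is counted is what the change of medium does to a pair's gap, not the error of the continuum model.

This pair's gap moves by 0.9 kcal/mol, within the allowance of 0.9 kcal/mol; the pair's order, called in the gas phase, comes too close to call in the conductor-like model of acetonitrile.

How often such an estimate holds was counted on some computed cases of the class; for further cases it may hold less often.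

On the same geometries the more reliable ωB97M-V/def2-TZVP gives gas-phase barriers of 26.4 kcal/mol for the 1,3-dioxolan-2-yl member and 26.6 kcal/mol for the 4-chlorophenyl member.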